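The question is what happens, bond by bond, in the step `C1CCC([C:4](=[CH2:1])[CH2:9][N:2]=[N+:3]=[N-:6])C1>>C1CCC([C:4]([CH2:1][N:6]=[N+:3]=[N-:2])=[CH2:9])C1`, where its transition state lies, and what energy it takes.

The bond N6-C1 has to form and the bond N2-C9 has to break. In the drawn structure `C=C(CN=[N+]=[N-])C1CCCC1`, C9 is a methylene carbon that carries the azide group through N2, and N6 is the terminal nitrogen of the chain N2, N3, N6. C4 is joined to C9, to the terminal methylene carbon C1 through a double bond, and to a cyclopentyl group. That saturated ring has five carbons. In the product, C9-C4 rises to a double bond and C4-C1 drops to a single bond. As drawn, from left to right, this step is a [3,3]-sigmatropic shift of an allylic azide (Winstein rearrangement). The molecules on the two sides of this step are the same, though atoms have changed places: the step is degenerate.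

How long are the two reacting bonds at the transition state? The optimised saddle point has lengths of 2.07 Å for N6-C1 and 2.09 Å for N2-C9 at the transition state. For comparison, the reactant minimum has N2-C9 measuring 1.48 Å at the reactant end of the path, and its counterpart in the product is N6-C1 measuring 1.48 Å at the product end of the path.

How far has each bond changed? As a scale for this, the charges are IAO charges and the bond orders are of Wiberg's kind, in the IAO basis, at B3LYP-D3(BJ)/def2-SVP. The saddle point carries an N6-C1 bond order of 0.39 at the transition state and an N2-C9 bond order of 0.38. In terms of progress, N6-C1 stands at 41% of its change in bond order, and N2-C9 stands at 60% of its change in bond order. Across the pair, the two forming and breaking bonds have made 50% of their change in bond order on average. The step has a synchronicity of 0.80 at the transition state.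

What do the neighbouring bonds carry at that point? Among the three carbons the calculation finds a C9-C4 bond order of 1.44 at the transition state and a C4-C1 bond order of 1.43. Along the azide chain, the two nitrogen links are drawn double on both sides, and the structure has an N3-N6 bond order of 1.89 and an N2-N3 bond order of 1.90.

What becomes of the charge on the two terminal nitrogens? The reactant minimum has a charge of -0.19 e on N6 at the reactant end of the path and a charge of -0.30 e on N2. The saddle point has a charge of -0.29 e on N6 at the transition state and a charge of -0.29 e on N2.

Where between reactant and product does the saddle point lie? On this path, this is a central transition state, and the path runs in one stage.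

How high is the climb? For the energies, the setting, unless another is named: electronic energy, ωB97M-V/def2-TZVP//B3LYP-D3(BJ)/def2-SVP, the gas phase, with a barrier measured from the minimum at the reactant end of the path. The calculation gives a 27.3 kcal/mol barrier at ωB97M-V/def2-TZVP//B3LYP-D3(BJ)/def2-SVP in the gas phase, in electronic energy, above the minimum at the reactant end of the path.

Where does the step end? The path closes with a reaction energy of 0.0 kcal/mol at ωB97M-V/def2-TZVP//B3LYP-D3(BJ)/def2-SVP in the gas phase, in electronic energy, between the minima at the two ends of the path.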